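`FC(F)(F)c1cc[c:6](/[CH:1]=[CH:9]/[CH+][CH:4]=[CH2:5])cc1`

Bonds to sort out. To make: C1-C5, the one new bond of this step. To break: nothing outright. C5-C4 drops to a single bond, and C9-C1 drops to a single bond. Written out, the step is `FC(F)(F)c1cc[c:6](/[CH:1]=[CH:9]/[CH+][CH:4]=[CH2:5])cc1>>FC(F)(F)c1cc[c:6]([C@H:1]2[CH2:5][CH+:4]C=[CH:9]2)cc1`.

The reactant `[CH2:5]=[CH:4][CH+]/[CH:9]=[CH:1]/[c:6]1ccc(C(F)(F)F)cc1` is an open five-carbon chain. C1 carries the benzene ring through C6, then come C9, an unlabelled carbon with the formal positive charge, C4 and the methylene end C5. The trifluoromethyl group stands para to C6 on that ring. Joining the chain ends C1 and C5 closes a ring; the drawn charge moves to C4, and the double bond now lies between the unlabelled carbon and C9. The product `FC(F)(F)c1ccc([C@@H]2C=C[CH+]C2)cc1` has a five-membered ring.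

How high is the saddle point between these two? How far does that figure move when the kind of energy changes, and how far when another level is applied to the same geometries? One saddle point can carry several barriers, all correct, and each number here stays tied to what it counts.

Energies are given in electronic energy at ωB97M-V/def2-TZVP//B3LYP-D3(BJ)/def2-SVP in the gas phase, unless something else is named, and a barrier is counted from the reactant at its lowest located minimum. As the starting point for everything else, the calculation finds a barrier of 14.1 kcal/mol in electronic energy above the reactant at its lowest located minimum at ωB97M-V/def2-TZVP//B3LYP-D3(BJ)/def2-SVP in the gas phase.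

Now a ladder of energy kinds. Zero-point energy is the next rung, and there the computed figure is a barrier of 13.4 kcal/mol in electronic energy with zero-point energy above the reactant at its lowest located minimum at ωB97M-V/def2-TZVP//B3LYP-D3(BJ)/def2-SVP in the gas phase. The rung after that carries a barrier of 12.6 kcal/mol in enthalpy above the reactant at its lowest located minimum at ωB97M-V/def2-TZVP//B3LYP-D3(BJ)/def2-SVP in the gas phase. With all modes treated harmonically, the free-energy rung stands at a barrier of 14.5 kcal/mol in free energy (harmonic, 1 atm) above the reactant at its lowest located minimum at ωB97M-V/def2-TZVP//B3LYP-D3(BJ)/def2-SVP in the gas phase.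

The treatment after Grimme gives each vibration an entropy lying between that of a harmonic oscillator and that of a free rotor, closer to the rotor the softer the vibration, and it leaves zero-point energy and enthalpy harmonic. That treatment gives a barrier of 14.3 kcal/mol in free energy (low modes after Grimme, 1 atm) above the reactant at its lowest located minimum at ωB97M-V/def2-TZVP//B3LYP-D3(BJ)/def2-SVP in the gas phase.

Last rung, the standard state. The harmonic route now gives a barrier of 14.5 kcal/mol in free energy (harmonic, 1 M) above the reactant at its lowest located minimum at ωB97M-V/def2-TZVP//B3LYP-D3(BJ)/def2-SVP in the gas phase, and the Grimme route gives a barrier of 14.3 kcal/mol in free energy (low modes after Grimme, 1 M) above the reactant at its lowest located minimum at ωB97M-V/def2-TZVP//B3LYP-D3(BJ)/def2-SVP in the gas phase.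

Next the level, with the geometries held fixed. Side by side, on the geometries optimised at B3LYP-D3(BJ)/def2-SVP, the saddle point's and those of the minima on both sides, the barrier in electronic energy above the reactant at its lowest located minimum in the gas phase comes to 19.9 kcal/mol at B3LYP-D3(BJ)/def2-SVP, 20.3 kcal/mol at B3LYP-D3(BJ)/def2-TZVP, 15.0 kcal/mol at M06-2X/6-311+G(d,p), 15.8 kcal/mol at PBE0-D3(BJ)/def2-TZVP and 14.1 kcal/mol at ωB97M-V/def2-TZVP. Each level also gets its shift against the level of the geometry itself. Set against B3LYP-D3(BJ)/def2-SVP, B3LYP-D3(BJ)/def2-TZVP//B3LYP-D3(BJ)/def2-SVP moves the barrier, counted from the reactant at its lowest located minimum, by 0.4 kcal/mol, which counts as about the same, both in electronic energy in the gas phase. Set against B3LYP-D3(BJ)/def2-SVP, M06-2X/6-311+G(d,p)//B3LYP-D3(BJ)/def2-SVP lowers the barrier, counted from the reactant at its lowest located minimum, by 4.8 kcal/mol, both in electronic energy in the gas phase. Set against B3LYP-D3(BJ)/def2-SVP, PBE0-D3(BJ)/def2-TZVP//B3LYP-D3(BJ)/def2-SVP lowers the barrier, counted from the reactant at its lowest located minimum, by 4.1 kcal/mol, both in electronic energy in the gas phase.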